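First glance at the structures: `Cl[C:3]([C@@H:6](c1ccccc1)[CH2:5][CH:2]=[CH2:4])=[CH2:8]>>Cl/[C:3](=[CH:6]/c1ccccc1)[CH2:8][CH2:4][CH:2]=[CH2:5]`. The forecaster thought at once of the phenyl group on C6. As drawn, from left to right, this step is a Cope rearrangement.

I read the drawing before anything else. C6 carries the phenyl group. C3 carries the chlorine. The chain runs C8, C3, C6, C5, C2, C4, with a double bond at each end. C5-C6 breaks. C4-C8 forms. C3-C6 rises to a double bond. C2-C5 rises to a double bond. C3-C8 drops to a single bond. C4-C2 drops to a single bond. I commit to that reading and move on.

Now the reasoning, one step at a time. The forecaster reasoned that the two allylic halves would be loosely held at the saddle point. It reasoned that each half would carry partial radical character at its ends. A phenyl group on such an end should stabilize that character strongly. The forecaster thought the chlorine on C3 would do little to the barrier. The forecaster expected the boat form to cost energy against a chair. It argued that the phenyl stabilization should still bring the barrier under that of a parent boat-like diene. That was its route to a barrier.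

Next, the lengths. The forecaster expected the boat to make both partial bonds somewhat longer than in a chair. It expected the phenyl group to loosen the saddle point further. C5-C6 should then be the longer of the two partial bonds, with C4-C8 the shorter.

Last, the look of the saddle point. The forecaster expected a clearly exothermic step, since the new C3-C6 double bond would be conjugated with the ring. It reasoned that such a product should favour an earlier transition state. The forecaster judged that the forming bond would still be long, and it concluded that the transition state would be early.

Now I turn to the calculation. I begin with the saddle point itself, which has a single imaginary frequency of 447i cm-1. The path has a single stage.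

The bond that closes is C4-C8. Its finished state has a C4-C8 distance of 1.54 Å at the product end of the path. The optimised saddle point has a C4-C8 distance of 2.27 Å at the transition state. The forecast of 2.15 Å for C4-C8 came out 0.12 Å too short, which counts as a hit.

The bond being lost is C5-C6. It starts from a C5-C6 distance of 1.55 Å at the reactant end of the path. At the saddle point I find a C5-C6 distance of 2.22 Å at the transition state. The forecast of 2.25 Å for C5-C6 came out 0.03 Å too long, which counts as a hit. C5-C6 at the transition state, 2.22 Å, is shorter than C4-C8, 2.27 Å.

I look at the imaginary mode next. Of the stretching of the two forming and breaking bonds in the imaginary mode, C4-C8 makes up 53%. Of the stretching of the two forming and breaking bonds in the imaginary mode, C5-C6 makes up 47%.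

How high is the pass? Here the level is ωB97M-V/def2-TZVP//B3LYP-D3(BJ)/def2-SVP in the gas phase, energies are told in electronic energy and a barrier is measured from the reactant at its lowest located minimum, save where something else is named. This step's numbers are for its boat transition state. The step costs a 43.6 kcal/mol barrier above the reactant at its lowest located minimum, in electronic energy at ωB97M-V/def2-TZVP//B3LYP-D3(BJ)/def2-SVP in the gas phase. The blind forecast of 36.0 kcal/mol for the barrier in electronic energy above the reactant at its lowest located minimum at ωB97M-V/def2-TZVP//B3LYP-D3(BJ)/def2-SVP in the gas phase came out 7.6 kcal/mol too low. For the whole step I get a reaction energy of -2.1 kcal/mol between the reactant and the product, each at its lowest located minimum, in electronic energy at ωB97M-V/def2-TZVP//B3LYP-D3(BJ)/def2-SVP in the gas phase. At this level the step is less exothermic than the forecaster expected.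

One convention comes next: by bond order is meant the Wiberg bond order in the IAO basis, by charge the IAO charge, at B3LYP-D3(BJ)/def2-SVP. I pair each end carbon across the path. I set C4 with a charge of -0.30 e at the reactant end of the path beside C4 with a charge of -0.26 e at the transition state. I set C5 with a charge of -0.23 e at the reactant end of the path beside C5 with a charge of -0.26 e at the transition state. Then comes C6 with a charge of -0.10 e at the reactant end of the path, beside C6 with a charge of -0.14 e at the transition state. Then comes C8 with a charge of -0.31 e at the reactant end of the path, beside C8 with a charge of -0.29 e at the transition state.

Now the electrons in the bonds of the ring. The two partial bonds show C4-C8 with a bond order of 0.35 and C5-C6 with a bond order of 0.40. For the new double bonds I note C2-C5 with a bond order of 1.45 and C6-C3 with a bond order of 1.36. The old double bonds show C4-C2 with a bond order of 1.50 and C3-C8 with a bond order of 1.50.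

How far has each partial bond come? C4-C8 stands at 35% of its change in bond order. C5-C6 stands at 59% of its change in bond order. On average the two forming and breaking bonds stand at 47% of their change in bond order. The blind forecast that the transition state would be early does not hold: this is a central transition state.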